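Take a forecaster who has the structures in front of it and nothing else. It could see the two sides of the reaction, the bonds that change, the level and the medium, and it could see no number of the calculation. What did it have? This drawing: `C/[N:2]=[CH:4]/[CH:7]=[CH:1]\[O:9][Si:5](C)(C)c1ccoc1>>C[N:2](/[CH:4]=[CH:7]\[CH:1]=[O:9])[Si:5](C)(C)c1ccoc1`. As drawn, from left to right, this step is a 1,5-shift of a silyl group from oxygen to nitrogen.

Now read the left side with me. Si5 stands on O9 and carries two methyl groups and a furan ring. O9 is joined to C1, C1 is double-bonded to C7, C7 is joined to C4, and C4 is double-bonded to N2, which bears a methyl group. On the right, Si5 stands on N2. The N2-Si5 bond forms and the O9-Si5 bond breaks. Along the chain, C4-C7 rises to a double bond and C1-O9 rises to a double bond, while N2-C4 drops to a single bond and C7-C1 drops to a single bond.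

What would you make of that with no computer at hand? The forecaster pictured silicon at the saddle point as roughly trigonal bipyramidal, with nitrogen and oxygen in the two axial positions. The forecaster reasoned that the furan ring would make silicon more electrophilic and help the nitrogen lone pair attack. It argued that the chain would have to coil and that the silicon-oxygen bond would be hard to give up, both of which should add to the barrier. The forecaster guessed a figure for the barrier from these points. The forecaster reasoned that a silicon-oxygen bond stronger than the silicon-nitrogen bond would push the saddle point toward the product side. It reasoned that both partial bonds at silicon would stretch by comparable amounts. The forecaster concluded that the saddle point would stand near the middle of the path. The forecaster guessed one length for each of the two silicon bonds there.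

Now to the calculation. How high is the climb? Unless something else is named, an energy here is a free energy (harmonic, 1 M) at PBE0-D3(BJ)/def2-SVP on geometries from B3LYP-D3(BJ)/def2-SVP in the gas phase, and a barrier is counted from the reactant at its lowest located minimum. The calculation arrives at an 8.4 kcal/mol barrier in free energy (harmonic, 1 M) above the reactant at its lowest located minimum at PBE0-D3(BJ)/def2-SVP//B3LYP-D3(BJ)/def2-SVP in the gas phase. The blind forecast of 22.0 kcal/mol for the barrier in free energy (harmonic, 1 M) above the reactant at its lowest located minimum at PBE0-D3(BJ)/def2-SVP//B3LYP-D3(BJ)/def2-SVP in the gas phase came out 13.6 kcal/mol too high. For the step as a whole, it has a reaction energy of 0.5 kcal/mol in free energy (harmonic, 1 M) between the separate, relaxed molecules of the two sides at PBE0-D3(BJ)/def2-SVP//B3LYP-D3(BJ)/def2-SVP in the gas phase.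

Where does silicon stand at the top of that climb? On the nitrogen side, the path finishes with N2-Si5 measuring 1.82 Å at the product end of the path, and the optimised saddle point has N2-Si5 measuring 2.03 Å at the transition state. The forecast of 2.15 Å for N2-Si5 came out 0.12 Å too long, which counts as a hit. Turn to the oxygen side, and you start from O9-Si5 measuring 1.70 Å at the reactant end of the path and arrive at O9-Si5 measuring 1.89 Å at the transition state. The forecast of 1.95 Å for O9-Si5 came out 0.06 Å too long, which counts as a hit.

Next, follow the atoms themselves. The charges are IAO charges and the bond orders are of Wiberg's kind, in the IAO basis, at B3LYP-D3(BJ)/def2-SVP. Si5 carries 1.28 e on Si5 at the reactant end of the path and then 1.20 e on Si5 at the transition state. O9 has -0.54 e on O9 at the reactant end of the path and then -0.48 e on O9 at the transition state. N2 has -0.28 e on N2 at the reactant end of the path and then -0.27 e on N2 at the transition state.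

What do the bonds look like at the saddle point? Around silicon you find an N2-Si5 bond order of 0.49 and an O9-Si5 bond order of 0.48. In the first part of the chain you read an N2-C4 bond order of 1.59 beside a C4-C7 bond order of 1.28. In the second part you read a C7-C1 bond order of 1.48 beside a C1-O9 bond order of 1.35.

How far has each silicon bond come? N2-Si5 stands at 64% of its change in bond order, and O9-Si5 stands at 37% of its change in bond order. N2-Si5 is further along than O9-Si5 at the transition state. On average the two forming and breaking bonds stand at 50% of their change in bond order at the transition state, with a synchronicity of 0.73 at the transition state. And the place of the saddle point on the path? The blind forecast that the transition state would be central holds: this is a central transition state.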